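Which bonds change in this step, and how far apart do two kinds of calculation put its barrier?

Let us begin with the groups that sit on the reacting atoms, in the step as drawn: `CC/[N:8]=[C:3](\C)[N:5](C)[C:9](=O)C(F)(F)F>>CC[N:8](/[C:3](C)=[N:5]/C)[C:9](=O)C(F)(F)F`. As drawn, from left to right, this step is a 1,3-shift of an acyl group between the two nitrogens of an amidine.

Take the reactant atom by atom. N8 carries an ethyl group and is joined to C3 by a double bond. C3 stands between the two nitrogens and carries one methyl group besides. N5 is joined to C3 by a single bond and carries a methyl group and the acyl group. That acyl group is a trifluoroacetyl group: its carbon, C9, bears a carbonyl oxygen and a trifluoromethyl group, and in the reactant its bond to nitrogen runs to N5. Neither nitrogen bears a hydrogen, no atom carries a formal charge, and neither side of the arrow holds a ring. The two sides are isomers: every atom on the left stands on the right.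

Now read across the arrow. C9-N5 breaks and C9-N8 forms. N5-C3 rises to a double bond, and C3-N8 drops to a single bond. The ethyl group on N8, the methyl group on N5, the methyl group on C3 and the trifluoromethyl group on C9 keep their bonds on both sides. In the product, `CC[N:8]([C:9](=O)C(F)(F)F)/[C:3](C)=[N:5]/C`, N8 bears the ethyl group, C3 and the trifluoroacetyl group, while N5 bears its methyl group and a double bond to C3.

Counted from the reactant at its lowest located minimum: electronic energies, gas phase, geometries from B3LYP-D3(BJ)/def2-SVP throughout. +1.1 kcal/mol: by so much this step's barrier moves from B3LYP-D3(BJ)/def2-SVP, 21.1 kcal/mol, to B3LYP-D3(BJ)/def2-TZVP, 22.2 kcal/mol. The 68 steps of its class computed alike show +0.2 kcal/mol in the median for that change, eight of ten between -0.5 kcal/mol and +1.0 kcal/mol: this step lies over the upper end of that span. A small median move, +0.2 kcal/mol: what counts on a next step of this class computed alike is the allowance, 0.8 kcal/mol around the barrier at B3LYP-D3(BJ)/def2-SVP with the median added: it held in eight of ten or more of these steps. On this step itself 21.1 kcal/mol with the median added gives 21.3 kcal/mol, 0.9 kcal/mol from the 22.2 kcal/mol at B3LYP-D3(BJ)/def2-TZVP: outside that allowance; without the median added the miss is 1.1 kcal/mol; this step is itself among the 68 steps counted.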